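Let us begin with what the forecaster could see, and what not. It saw the two drawn molecules, the list of bonds that change, and the questions put to it. It saw no number of the calculation. You are in the same position for the moment, so look at the structures with me.

To fix the names, partner A is `NO[C:6]1([OH:8])C[CH:2]1N`, which bears C2, C6, O8 and H8, and partner B is `O=[C:5]=[O:7]`, which bears C5 and O7. In partner A a three-membered ring holds C6 and C2. C6 carries the hydroxyl group made of O8 and H8 as well as an aminooxy group, and C2 carries an amino group. What has to happen? C2-C5 forms and O7-H8 forms, while C2-C6 breaks and O8-H8 breaks. Count the reacting atoms, C2, C5, O7, H8, O8 and C6, and you get a ring of six at the transition state.

How did the forecast run from there? The forecaster reasoned that opening the small ring and turning a hydroxyl group into a carbonyl group should help the step along. It expected the bending of partner B to work against this. It also expected a cost for reshaping the three-membered ring of partner A. Weighing the two sides, the forecaster concluded that the release from the ring would keep the barrier from going higher than its guess. For the proton, the forecaster pictured a shuttle between two oxygens with the hydrogen near the midpoint. It reasoned that the carbon framework should change a good deal before the proton is pulled across, so it expected the proton to be slightly past the middle. The contact with O7 should then be a little shorter than that with O8. The transition state as a whole was expected to be central between the two ends.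

Now the calculation. Where are the atoms at the saddle point? The geometry there has 2.10 Å for C2-C5 and 1.71 Å for O7-H8 and 2.01 Å for C2-C6 and 1.00 Å for O8-H8 at the transition state. For the scale on the proton's side, the calculation gives an O8-H8 distance of 0.97 Å at the reactant end of the path and an O7-H8 distance of 1.00 Å at the product end of the path. A word on the measures that come next: the charges are IAO charges and the bond orders are of Wiberg's kind, in the IAO basis, at B3LYP-D3(BJ)/def2-SVP. On the carbon side, C2-C6 has covered 64% of the way to its product bond order at the transition state, and C2-C5 has covered 39% of the way to its product bond order. On the proton's side, O7-H8 has covered 14% of the way to its product bond order, and at the transition state, O7-H8 and O8-H8 are about equally far along. Over the whole set, the four forming and breaking bonds have made 33% of their change in bond order on average at the transition state. Does charge move between the molecules? The calculation finds that partner B has taken up 0.41 e of charge at the transition state.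

How high is the climb? The convention comes once: what follows is electronic energy at ωB97M-V/def2-TZVP on geometries from B3LYP-D3(BJ)/def2-SVP in the gas phase wherever nothing else is named, with each barrier counted from the complex of the two partners. The calculation gives a barrier of 34.4 kcal/mol in electronic energy above the complex of the two partners at ωB97M-V/def2-TZVP//B3LYP-D3(BJ)/def2-SVP in the gas phase. Beyond the saddle point it gives a reaction energy of -30.2 kcal/mol in electronic energy between the minima at the two ends of the path at ωB97M-V/def2-TZVP//B3LYP-D3(BJ)/def2-SVP in the gas phase.

That leaves the items of the forecast, one at a time. On the barrier: the blind forecast of 33.0 kcal/mol for the barrier in electronic energy above the complex of the two partners at ωB97M-V/def2-TZVP//B3LYP-D3(BJ)/def2-SVP in the gas phase came out 1.4 kcal/mol too low, which counts as a hit. On the new bond to the proton: the blind forecast of 1.18 Å for O7-H8 at the transition state came out 0.53 Å too short. On the old bond to the proton: the forecast of 1.24 Å for O8-H8 came out 0.24 Å too long. On the position of the saddle point along the path: the blind forecast that the transition state would be central does not hold: this is an early transition state.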